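`C/[CH:9]=[CH:4]/CO.N#Cc1cccc([C:3](=[O:10])[O:8][OH:7])c1>>C[C@@H:9]1[C@@H:4](CO)[O:7]1.N#Cc1cccc([C:3]([OH:10])=[O:8])c1`

`C/[CH:9]=[CH:4]/C.N#Cc1cccc([C:3](=[O:10])[O:8][OH:7])c1>>C[C@H:9]1[C@H:4](C)[O:7]1.N#Cc1cccc([C:3]([OH:10])=[O:8])c1`

Taken from left to right as drawn, each of the two reactions is an epoxidation of an alkene by a peracid (the Prilezhaev reaction).

One group separates the two reactions: the hydroxymethyl member carries a hydroxymethyl group on C4, where the methyl member carries a methyl group. The left-hand side of each member holds two molecules. One is an open-chain alkene with its double bond between C9 and C4 and a methyl group on C9. The other is a benzene ring bearing a cyano group and, meta to it, a peracid group, in which C3 is double-bonded to O10 and single-bonded to O8, and the chain runs on through O7 to H7. The right-hand side of each member holds an epoxide and a cyano-substituted benzoic acid.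

The same bonds change in both members. C9-O7 and C4-O7 are new bonds, and they close a three-membered ring of C9, C4 and O7. C9-C4 drops to a single bond. O7-O8 breaks, O7-H7 breaks, and H7-O10 is a new bond. O8-C3 rises to a double bond, and C3-O10 drops to a single bond.

The changed group stands directly on C4, an atom whose bonds change, on both sides: on the left-hand side C4 is a carbon of the double bond, on the right-hand side a carbon of the epoxide ring. The hydroxyl oxygen of the hydroxymethyl group is bonded to that group's carbon, next to C4.

For both members the reaction energy is taken between the separate, relaxed molecules of the two sides, right-hand side less left-hand side; reactants and products keep the structures optimised at B3LYP-D3(BJ)/def2-SVP, at whichever level their energy is computed; what is compared throughout is the electronic reaction energy in the gas phase; a difference of 1.0 kcal/mol or less is too close to call; above that, the lower reaction energy is the more negative or less positive one.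

The hydroxymethyl member has a reaction energy of -54.3 kcal/mol at B3LYP-D3(BJ)/def2-SVP, the methyl member one of -51.8 kcal/mol, so that the hydroxymethyl member lies 2.5 kcal/mol lower.

The hydroxymethyl member's reaction energy at B3LYP-D3(BJ)/def2-TZVP amounts to -50.8 kcal/mol, the methyl member's to -49.3 kcal/mol: a difference of 1.5 kcal/mol, and the hydroxymethyl member lies lower.

The methyl member's reaction energy less the hydroxymethyl member's equals the energy of an exchange on paper, in which the methyl member's reaction runs forwards and the hydroxymethyl member's backwards.

From B3LYP-D3(BJ)/def2-SVP to B3LYP-D3(BJ)/def2-TZVP, +3.5 kcal/mol is the shift of the hydroxymethyl member's reaction energy and +2.5 kcal/mol that of the methyl member's; the difference was +2.5 kcal/mol and becomes +1.5 kcal/mol: a change of 1.0 kcal/mol.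

In this class, where 756 pairs of 492 reactions are counted, 0.2 kcal/mol is the median size of a difference's change, 2.8 kcal/mol that of a reaction energy's shift; in eight pairs out of ten the change is 0.5 kcal/mol or less; of 418 pairs with a lower member at B3LYP-D3(BJ)/def2-SVP, that member is still the lower at B3LYP-D3(BJ)/def2-TZVP in 401, the other one in none, and the call is too close in 17; the pairs counted for the class include this pair.

In the case of one more pair from this class, the difference at B3LYP-D3(BJ)/def2-TZVP can be put equal to the one at B3LYP-D3(BJ)/def2-SVP, a rule that is off by 0.5 kcal/mol or less eight times out of ten; in 401 of the 418 ranked pairs the lower member stays the same; single reaction energies are shifted at least twice as much, 2.8 kcal/mol against 0.2 kcal/mol in the median; agreement between the two settings is counted; the accuracy of either level is a separate matter.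

Held against that rule, this pair's difference changes by 1.0 kcal/mol, outside the rule's 0.5 kcal/mol; and the hydroxymethyl member keeps the lower reaction energy from B3LYP-D3(BJ)/def2-SVP to B3LYP-D3(BJ)/def2-TZVP.

How often such an estimate holds was counted on some computed cases of the class; for further cases it may hold less often.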